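Here is the step as drawn: `C[C:8](=[O:2])[CH:7]=[C:4]=[O:5].CC(C)[C:9]#[CH:3]>>CC(C)[c:9]1[c:4](=[O:5])[cH:7][c:8](C)[o:2][cH:3]1`. The forecaster thought at once of the ketene carbon C4 as the electrophilic centre of the reaction.

The step drawn here, read from left to right, is a [4+2] cycloaddition of an alpha-oxoketene with an alkyne to a 4H-pyran-4-one. Partner A is `C[C:8](=[O:2])[CH:7]=[C:4]=[O:5]`, which bears O2, C4, O5, C7 and C8, and partner B is `[CH:3]#[C:9]C(C)C`, which bears C3 and C9.

Reading the drawing atom by atom, the acetyl carbon C8 carries a methyl group and the oxygen O2. C7 links C8 to C4, and C4 bears O5. In partner B, the isopropyl group stands on C9 and C3 is the open end of the triple bond. Two bonds form, O2-C3 and C4-C9. In the drawn product, O2-C8 drops to a single bond, C8-C7 rises to a double bond and C7-C4 drops to a single bond. The triple bond of partner B ends as a double bond. The product carries a six-membered ring.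

The forecaster reasoned that the alkyne would be a stiff and poor partner. It thought the isopropyl group gave that alkyne no real activation. The forecaster judged the barrier by setting the stiff alkyne against the very reactive ketene. It reasoned that the forming bond at C9 would be the more advanced one. The forecaster expected C4-C9 to be the tighter contact at the transition state, and it expected O2-C3 to stay long. The forecaster concluded that with one bond largely formed and the other hardly begun the transition state would sit in the middle of the path.

Now for the climb: barriers are counted from the complex of the two partners; unless something else is named they are given in electronic energy, in the gas phase, at PBE0-D3(BJ)/def2-SVP//B3LYP-D3(BJ)/def2-SVP. The first figure for the step is a barrier of 15.1 kcal/mol in electronic energy above the separated molecules at B3LYP-D3(BJ)/def2-SVP in the gas phase. The calculation then puts the step at a barrier of 19.4 kcal/mol in electronic energy above the complex of the two partners at PBE0-D3(BJ)/def2-SVP//B3LYP-D3(BJ)/def2-SVP in the gas phase. The blind forecast of 23.0 kcal/mol for the barrier in electronic energy above the complex of the two partners at PBE0-D3(BJ)/def2-SVP//B3LYP-D3(BJ)/def2-SVP in the gas phase was 3.6 kcal/mol too high.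

What does the climb pay for? On the side of shape, the electronic distortion energy of partner A at B3LYP-D3(BJ)/def2-SVP in the gas phase, 18.2 kcal/mol, is larger than that of partner B, 11.1 kcal/mol. Against that stands an electronic interaction energy of -14.3 kcal/mol between the two distorted partners at the transition state at B3LYP-D3(BJ)/def2-SVP in the gas phase. The whole path ends with a -67.0 kcal/mol reaction energy in electronic energy between the minima at the two ends of the path at PBE0-D3(BJ)/def2-SVP//B3LYP-D3(BJ)/def2-SVP in the gas phase. In the calculation, the path runs in one stage.

Next comes the geometry of the saddle point, one contact at a time. The optimised structure has O2-C3 at 2.20 Å at the transition state, against O2-C3 at 1.36 Å at the product end of the path. The blind forecast of 2.50 Å for O2-C3 at the transition state was 0.30 Å too long.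

On the other side of the ring, the optimised structure places C4-C9 at 2.12 Å, and the path closes with C4-C9 at 1.48 Å at the product end of the path. For this distance, the blind forecast of 2.05 Å for C4-C9 at the transition state was 0.07 Å too short, which counts as a hit.

The bond orders are of Wiberg's kind, in the IAO basis and the charges are IAO charges, at B3LYP-D3(BJ)/def2-SVP. How far have the bonds come at this point? The two new bonds carry an O2-C3 bond order of 0.19 at the transition state and a C4-C9 bond order of 0.32. Within the frame of partner A, the calculation finds an O2-C8 bond order of 1.62, a C8-C7 bond order of 1.21 and a C7-C4 bond order of 1.45. The carbonyl end shows a C4-O5 bond order of 1.93, and the alkyne shows a C3-C9 bond order of 2.47. O2-C3 stands at 17% of its change in bond order, and C4-C9 stands at 30% of its change in bond order. On average the two forming bonds stand at 24% of their change in bond order, and the two bonds show a synchronicity of 0.72 at the transition state.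

As for where the saddle point falls on the path, the blind forecast that the transition state would be central does not hold: this is an early transition state. With the geometries unchanged, a better level, ωB97M-V/def2-TZVP, gives this step a barrier of 27.0 kcal/mol above the complex of the two partners and a reaction energy of -53.4 kcal/mol.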